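`COC[C:7](COC/[CH:6]=[CH:1]/[CH:3]=[CH2:8])=[CH2:5]`

C7 carries a methoxymethyl group and is doubly bonded to the methylene end C5. A methylene group, the ether oxygen and a second methylene group link C7 to C6. C6 is one terminus of the diene C6, C1, C3, C8. C8 is the other terminus, a methylene end. Diene and alkene therefore belong to one molecule, `[CH2:8]=[CH:3]/[CH:1]=[CH:6]/COC[C:7](=[CH2:5])COC`. Two bonds form in this step, C8-C5 and C6-C7. C3-C1 rises to a double bond, while C8-C3, C1-C6 and C5-C7 each drops to a single bond. The product `COC[C@]12CCC=C[C@@H]1COC2` has a six-membered carbon ring fused to a five-membered ring that holds the oxygen.

The transition state has the trans shape. The saddle point and the minima on both sides were optimised at B3LYP-D3(BJ)/def2-SVP, and every other level named below is a single point on those geometries. How high is the barrier at the geometry's own level? What does each of the other levels give for this same saddle point, and how far does each number lie from the first?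

Energies are given in electronic energy at B3LYP-D3(BJ)/def2-SVP in the gas phase, unless something else is named, and a barrier is counted from the reactant at its lowest located minimum. For the geometry's own level, the calculation gives a barrier of 23.3 kcal/mol in electronic energy above the reactant at its lowest located minimum at B3LYP-D3(BJ)/def2-SVP in the gas phase. The first single point yields a barrier of 30.4 kcal/mol in electronic energy above the reactant at its lowest located minimum at B3LYP/6-31G(d)//B3LYP-D3(BJ)/def2-SVP in the gas phase. The next one, on the same structures, brings a barrier of 26.7 kcal/mol in electronic energy above the reactant at its lowest located minimum at ωB97X-D/def2-SVP//B3LYP-D3(BJ)/def2-SVP in the gas phase. With the third comes a barrier of 29.4 kcal/mol in electronic energy above the reactant at its lowest located minimum at ωB97X-D/def2-TZVP//B3LYP-D3(BJ)/def2-SVP in the gas phase. The fourth single point supplies a barrier of 27.8 kcal/mol in electronic energy above the reactant at its lowest located minimum at ωB97M-V/def2-TZVP//B3LYP-D3(BJ)/def2-SVP in the gas phase.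

Now the two ends of the step, reactant and product. At the geometry's own level, the step has a reaction energy in electronic energy between the separate, relaxed molecules of the two sides at B3LYP-D3(BJ)/def2-SVP in the gas phase that comes to -30.5 kcal/mol. The first single point yields a reaction energy in electronic energy between the separate, relaxed molecules of the two sides at B3LYP/6-31G(d)//B3LYP-D3(BJ)/def2-SVP in the gas phase that comes to -24.5 kcal/mol. The next one brings a reaction energy in electronic energy between the separate, relaxed molecules of the two sides at ωB97X-D/def2-SVP//B3LYP-D3(BJ)/def2-SVP in the gas phase that comes to -39.1 kcal/mol. With the third comes a reaction energy in electronic energy between the separate, relaxed molecules of the two sides at ωB97X-D/def2-TZVP//B3LYP-D3(BJ)/def2-SVP in the gas phase that comes to -32.7 kcal/mol. The fourth supplies a reaction energy in electronic energy between the separate, relaxed molecules of the two sides at ωB97M-V/def2-TZVP//B3LYP-D3(BJ)/def2-SVP in the gas phase that comes to -34.3 kcal/mol.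

What remains is the distance of each barrier from the geometry's own level, taken in the same order. For the first single point, set against B3LYP-D3(BJ)/def2-SVP, B3LYP/6-31G(d)//B3LYP-D3(BJ)/def2-SVP raises the barrier, counted from the reactant at its lowest located minimum, by 7.1 kcal/mol, both in electronic energy in the gas phase. For the second, set against B3LYP-D3(BJ)/def2-SVP, ωB97X-D/def2-SVP//B3LYP-D3(BJ)/def2-SVP raises the barrier, counted from the reactant at its lowest located minimum, by 3.4 kcal/mol, both in electronic energy in the gas phase. For the third, set against B3LYP-D3(BJ)/def2-SVP, ωB97X-D/def2-TZVP//B3LYP-D3(BJ)/def2-SVP raises the barrier, counted from the reactant at its lowest located minimum, by 6.2 kcal/mol, both in electronic energy in the gas phase. For the fourth, set against B3LYP-D3(BJ)/def2-SVP, ωB97M-V/def2-TZVP//B3LYP-D3(BJ)/def2-SVP raises the barrier, counted from the reactant at its lowest located minimum, by 4.5 kcal/mol, both in electronic energy in the gas phase.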